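In the step `Fc1cccc([C:5]2=[CH:2][C@@H:7]([B:3]3OCCO3)[CH:9]=[CH:4]2)c1>>Fc1cccc([C:5]2=[CH:4][C@H:9]([B:3]3OCCO3)[CH:7]=[CH:2]2)c1`, the ring carbon C7 carries a hydrogen and the boron atom B3, and its ring neighbours are C2 and C9. C2 is double-bonded to C5, which bears an aryl ring with a fluorine substituent. C9 is double-bonded to C4, which bears a hydrogen. One five-membered ring is all carbon, and the other holds boron, two oxygen atoms and two carbon atoms. Across the step, B3-C9 forms and B3-C7 breaks. C7-C2 rises to a double bond and C4-C5 rises to a double bond, while C9-C4 drops to a single bond and C5-C2 drops to a single bond.

The step drawn here, read from left to right, is a [1,5]-sigmatropic shift of a boryl group around a cyclopentadiene ring. The two sides of this step are mirror images of one molecule, which a drawing without stereo marks does not show: the step is degenerate.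

The forecaster reasoned that the empty p orbital on boron would interact directly with the diene in the transition state. It pictured the boron bound to C7 and C9 at the same time in a bridged arrangement. It expected the migration to cost less than the corresponding hydrogen shift. The forecaster argued that the two oxygen atoms would donate into the empty orbital, and that this would raise the barrier without removing the advantage. The forecaster judged the aryl group on C5 to be a bystander for the barrier. The forecaster reasoned that the two ends were mirror images with the same electronic energy. It concluded that the step should be thermoneutral.

Unless the sentence names something else, read every energy as electronic energy at ωB97M-V/def2-TZVP on geometries from B3LYP-D3(BJ)/def2-SVP in the gas phase and every barrier as measured from the reactant at its lowest located minimum. For the saddle point, the calculation finds a barrier of 13.6 kcal/mol at ωB97M-V/def2-TZVP//B3LYP-D3(BJ)/def2-SVP in the gas phase, in electronic energy, above the reactant at its lowest located minimum. The blind forecast of 14.0 kcal/mol for the barrier in electronic energy above the reactant at its lowest located minimum at ωB97M-V/def2-TZVP//B3LYP-D3(BJ)/def2-SVP in the gas phase lies 0.4 kcal/mol over the calculated value and counts as a hit.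

Zero-point energy comes next, and the step then has a barrier of 12.9 kcal/mol at ωB97M-V/def2-TZVP//B3LYP-D3(BJ)/def2-SVP in the gas phase, in electronic energy with zero-point energy, above the reactant at its lowest located minimum. Enthalpy brings a barrier of 12.5 kcal/mol at ωB97M-V/def2-TZVP//B3LYP-D3(BJ)/def2-SVP in the gas phase, in enthalpy, above the reactant at its lowest located minimum. On the geometry level itself, the same comparison reads differently in form: at B3LYP-D3(BJ)/def2-SVP in the gas phase, enthalpy in place of electronic energy lowers the barrier, counted from the reactant at its lowest located minimum, by 1.1 kcal/mol.

The free energy of activation is the gap in Gibbs energy between the saddle point and the reactant, the quantity that enters the rate of a step at a given temperature.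

Treating every mode as harmonic yields a barrier of 14.4 kcal/mol at ωB97M-V/def2-TZVP//B3LYP-D3(BJ)/def2-SVP in the gas phase, in free energy (harmonic, 1 atm), above the reactant at its lowest located minimum. A change of standard state brings a barrier of 14.4 kcal/mol at ωB97M-V/def2-TZVP//B3LYP-D3(BJ)/def2-SVP in the gas phase, in free energy (harmonic, 1 M), above the reactant at its lowest located minimum. The low modes receive their own treatment in a barrier of 13.6 kcal/mol at ωB97M-V/def2-TZVP//B3LYP-D3(BJ)/def2-SVP in the gas phase, in free energy (low modes after Grimme, 1 atm), above the reactant at its lowest located minimum. That treatment at the other standard state yields a barrier of 13.6 kcal/mol at ωB97M-V/def2-TZVP//B3LYP-D3(BJ)/def2-SVP in the gas phase, in free energy (low modes after Grimme, 1 M), above the reactant at its lowest located minimum.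

The step has a 0.1 kcal/mol reaction energy at ωB97M-V/def2-TZVP//B3LYP-D3(BJ)/def2-SVP in the gas phase, in electronic energy, between the minima at the two ends of the path. The path also has a 0.1 kcal/mol reaction energy at B3LYP-D3(BJ)/def2-SVP in the gas phase, in electronic energy, between the minima at the two ends of the path. The calculation finds a 0.0 kcal/mol reaction energy at ωB97M-V/def2-TZVP//B3LYP-D3(BJ)/def2-SVP in the gas phase, in electronic energy, between the reactant and the product, each at its lowest located minimum. As for the balance between the two ends, the blind forecast of 0.0 kcal/mol for the reaction energy in electronic energy between the reactant and the product, each at its lowest located minimum at ωB97M-V/def2-TZVP//B3LYP-D3(BJ)/def2-SVP in the gas phase is exactly the calculated value and counts as a hit.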